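In `Cl[C:9]#[N+:6][O-:2].C1C[C:4](=[O:1])C1>>Cl[C:9]1=[N:6][O:2][C:4]2(CCC2)[O:1]1`, a chlorine atom sits on C9 of the first molecule. C9 is triple-bonded to N6, which carries a positive formal charge, and N6 in turn carries O2, which has a negative formal charge. The second molecule is a ketone with a ring of four carbon atoms. Its carbonyl carbon C4 bears O1, and a methylene group stands on each side of C4.

Which bonds change between the two sides? Two bonds form, C9-O1 and O2-C4. O1-C4 drops to a single bond, and C9-N6 drops from a triple to a double bond. The chlorine stays on C9, and C4 ends up shared between the new ring and the carbon ring of the ketone. As drawn, from left to right, this step is a 1,3-dipolar cycloaddition of a nitrile oxide to a carbonyl group.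

How high does the saddle point of this step stand, and can one number say it? Each kind of energy gives the same saddle point its own number, so the convention comes first. Barriers are counted from the separated molecules; unless something else is named they are given in electronic energy, in the gas phase, at ωB97M-V/def2-TZVP//B3LYP-D3(BJ)/def2-SVP. Starting from the bare electronic energy, the calculation finds a barrier in electronic energy above the separated molecules at ωB97M-V/def2-TZVP//B3LYP-D3(BJ)/def2-SVP in the gas phase that comes to 10.5 kcal/mol.

What happens once the nuclei carry their vibrations? Zero-point energy is the first addition, and with it the step has a barrier in electronic energy with zero-point energy above the separated molecules at ωB97M-V/def2-TZVP//B3LYP-D3(BJ)/def2-SVP in the gas phase that comes to 11.7 kcal/mol. For the enthalpy, the computed value is a barrier in enthalpy above the separated molecules at ωB97M-V/def2-TZVP//B3LYP-D3(BJ)/def2-SVP in the gas phase that comes to 10.5 kcal/mol.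

And the free energy? The free energy of activation is the difference in Gibbs free energy between the saddle point and the starting molecules, at a given temperature and standard state. The harmonic treatment yields a barrier in free energy (harmonic, 1 atm) above the separated molecules at ωB97M-V/def2-TZVP//B3LYP-D3(BJ)/def2-SVP in the gas phase that comes to 25.3 kcal/mol. At the lower level of the geometry, going from electronic energy to free energy (harmonic, 1 atm) at B3LYP-D3(BJ)/def2-SVP in the gas phase raises the barrier, counted from the separated molecules, by 14.8 kcal/mol.

How do the low modes enter? Treating them after Grimme gives a barrier in free energy (low modes after Grimme, 1 atm) above the separated molecules at ωB97M-V/def2-TZVP//B3LYP-D3(BJ)/def2-SVP in the gas phase that comes to 24.0 kcal/mol.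

The standard state is the remaining choice. In the harmonic treatment, the step now has a barrier in free energy (harmonic, 1 M) above the separated molecules at ωB97M-V/def2-TZVP//B3LYP-D3(BJ)/def2-SVP in the gas phase that comes to 23.5 kcal/mol. With the low modes after Grimme, the figure is a barrier in free energy (low modes after Grimme, 1 M) above the separated molecules at ωB97M-V/def2-TZVP//B3LYP-D3(BJ)/def2-SVP in the gas phase that comes to 22.1 kcal/mol.

Where does the step lead? The step has a reaction energy in electronic energy between the minima at the two ends of the path at B3LYP-D3(BJ)/def2-SVP in the gas phase that comes to -31.0 kcal/mol. It also has a reaction energy in electronic energy between the minima at the two ends of the path at ωB97M-V/def2-TZVP//B3LYP-D3(BJ)/def2-SVP in the gas phase that comes to -40.3 kcal/mol.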